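`C[C:6](C)([S@@+:2](c1cccc(F)c1)[CH2-:9])[CH3:1]`

Start at sulfur, S2, and ask what it carries. You find three carbons on it: C6 of a tert-butyl group, the methylene carbon C9, and a carbon of a phenyl ring with fluorine meta to the sulfur. S2 bears the formal positive charge, and C9, bonded to it, bears the formal negative one. And what sits on the other side of S2? C6 holds two methyl groups and a third methyl carbon, C1, and H1 is one of the hydrogens on C1. Now write the step out: `C[C:6](C)([S@@+:2](c1cccc(F)c1)[CH2-:9])[CH3:1]>>Fc1cccc([S:2][CH3:9])c1.C[C:6](C)=[CH2:1]`. As drawn, from left to right, this step is an alpha',beta elimination of a free sulfonium ylide over five centres, the ylide carbon taking the beta hydrogen, giving an alkene and a sulfide.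

Which atoms take part? Walk the chain H1, C1, C6, S2, C9: these are the five reacting atoms, and its two ends, H1 and C9, share no bond in the reactant. The H1-C9 bond forms. The H1-C1 bond breaks, and the C6-S2 bond breaks as well. C1-C6 rises to a double bond. What is new on the right? C9 is now a methyl carbon, S2 is a neutral sulfide sulfur with two carbons on it, and C1 is a methylene end of the alkene. Neither formal charge remains.

Harmonic frequencies, geometries and energies all come from B3LYP-D3(BJ)/def2-SVP; an ideal gas, 1 atm, 298.15 K; both barriers are heights above the reactant at its lowest located minimum; throughout this class one molecule passes through the saddle point. To the electronic barrier are added the changes in zero-point energy and thermal enthalpy and the entropy term, which is minus the temperature times the change in entropy. For this step the calculation gives 9.4 kcal/mol in electronic energy and 7.3 kcal/mol in free energy: its correction is -2.1 kcal/mol. -1.9 kcal/mol is the median correction over 62 of the class's steps, and -2.4 kcal/mol to -1.3 kcal/mol holds four in five of them; the step told here lies inside that range. For a further step of the class: its electronic barrier less 1.9 kcal/mol, margin 0.6 kcal/mol: enough in at least four of five counted steps. Applied here the rule yields 7.5 kcal/mol, the calculation 7.3 kcal/mol; that leaves 0.2 kcal/mol, which is inside the margin. On the same geometries the more reliable ωB97M-V/def2-TZVP gives this step an electronic barrier of 19.1 kcal/mol.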